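The bonds that have to be made and broken are all in the drawing, so read them off by their labels: `COc1ccc([C:1]2=[CH:4][CH:8]=[CH:3][CH2:6][S:9]2)cc1>>COc1ccc([C:1](/[CH:4]=[CH:8]\[CH:3]=[CH2:6])=[S:9])cc1`. What do you see? On the left stands a six-membered ring of C1, C4, C8, C3, C6 and S9, and C1 carries an aryl ring with a methoxy group. On the right that six-membered ring is gone. One bond breaks, S9-C6, the link between sulfur and the saturated carbon C6. What happens to the rest? Walk along the chain from sulfur. S9-C1 rises to a double bond. C4-C1 drops to a single bond. C8-C4 rises to a double bond. C3-C8 drops to a single bond. C6-C3 rises to a double bond, which leaves C6 as a methylene end. Now count the double bonds outside the aryl ring: two in the ring on the left, three in the open chain on the right, one of them to sulfur.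

The step drawn here, read from left to right, is a six-electron ring opening of a 2H-thiopyran, in which the bond from sulfur to the saturated ring carbon breaks, to an open-chain thiocarbonyl compound with a cis middle double bond.

Three questions are open now. How high is the saddle point between the two structures? How far apart do the two ends lie in energy? And how much does each of those numbers differ from level to level? The saddle point and the minima on both sides were optimised at B3LYP-D3(BJ)/def2-SVP, and every other level you meet here is a single point on those structures. Unless the sentence names something else, read every energy as electronic energy at B3LYP-D3(BJ)/def2-SVP in the gas phase and every barrier as measured from the reactant at its lowest located minimum.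

From the ring, the computed path crosses a barrier that comes to 25.8 kcal/mol in electronic energy above the reactant at its lowest located minimum at B3LYP-D3(BJ)/def2-SVP in the gas phase. What do the other levels give for this saddle point? Begin with the level that keeps the basis set of the optimisation: there the path crosses a barrier that comes to 30.3 kcal/mol in electronic energy above the reactant at its lowest located minimum at PBE0-D3(BJ)/def2-SVP//B3LYP-D3(BJ)/def2-SVP in the gas phase. Two levels remain, and they share a basis set. The first of them assigns this saddle point a barrier that comes to 32.5 kcal/mol in electronic energy above the reactant at its lowest located minimum at M06-2X/def2-TZVP//B3LYP-D3(BJ)/def2-SVP in the gas phase. The second assigns it a barrier that comes to 33.2 kcal/mol in electronic energy above the reactant at its lowest located minimum at ωB97M-V/def2-TZVP//B3LYP-D3(BJ)/def2-SVP in the gas phase.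

Now turn to the two ends of the path, the ring and the open chain. For this pair, the calculation starts with a 14.6 kcal/mol reaction energy in electronic energy between the reactant and the product, each at its lowest located minimum at B3LYP-D3(BJ)/def2-SVP in the gas phase. The level that keeps the basis set of the optimisation has a 19.8 kcal/mol reaction energy in electronic energy between the reactant and the product, each at its lowest located minimum at PBE0-D3(BJ)/def2-SVP//B3LYP-D3(BJ)/def2-SVP in the gas phase. The first of the two levels with a shared basis set has an 18.2 kcal/mol reaction energy in electronic energy between the reactant and the product, each at its lowest located minimum at M06-2X/def2-TZVP//B3LYP-D3(BJ)/def2-SVP in the gas phase. The second has a 19.0 kcal/mol reaction energy in electronic energy between the reactant and the product, each at its lowest located minimum at ωB97M-V/def2-TZVP//B3LYP-D3(BJ)/def2-SVP in the gas phase.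

How large is each difference in the barrier, set against the level of the optimisation? Take the levels in the same order as before. Going from B3LYP-D3(BJ)/def2-SVP to PBE0-D3(BJ)/def2-SVP//B3LYP-D3(BJ)/def2-SVP, in electronic energy in the gas phase, raises the barrier, counted from the reactant at its lowest located minimum, by 4.5 kcal/mol. Keep the same saddle point in view for the next comparison. Going from B3LYP-D3(BJ)/def2-SVP to M06-2X/def2-TZVP//B3LYP-D3(BJ)/def2-SVP, in electronic energy in the gas phase, raises the barrier, counted from the reactant at its lowest located minimum, by 6.7 kcal/mol. One comparison is left for you. Going from B3LYP-D3(BJ)/def2-SVP to ωB97M-V/def2-TZVP//B3LYP-D3(BJ)/def2-SVP, in electronic energy in the gas phase, raises the barrier, counted from the reactant at its lowest located minimum, by 7.4 kcal/mol.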